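I start with what is drawn. The starting ether is `C/[CH:4]=[CH:12]/[CH2:11][O:10][c:7]1[cH:8][cH:5][c:13](C)[cH:3][cH:6]1`. O10 sits between the ring carbon C7 and the methylene C11. C11 is joined to C12, and C12 is double-bonded to C4, which carries a methyl group. On the ring, C8 is the carbon next to C7 and bears one hydrogen. C13, opposite C7, carries the other methyl group. I count the chain: C8, C7, O10, C11, C12, C4. Six atoms, with C8 and C4 as the open ends.

What must happen? C8-C4 forms. O10-C11 breaks. C7-O10 rises to a double bond, and C11-C12 rises to a double bond. C12-C4 drops to a single bond. The ring is left as a dienone with a carbonyl group at C7.

Now the fork. Both paths change these same bonds. They go by the names chair and boat, after the shape of the transition state. The chair path ends at `[CH2:11]=[CH:12][C@H:4](C)[C@H:8]1[CH:5]=[C:13](C)[CH:3]=[CH:6][C:7]1=[O:10]`. The boat path ends at `[CH2:11]=[CH:12][C@H:4](C)[C@@H:8]1[CH:5]=[C:13](C)C=C[C:7]1=[O:10]`. The two products differ in the configuration at C8 relative to C4. Nothing else differs in the drawings.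

Before any number I go through a forecast made from the structures alone. The forecaster reasoned that a chair would keep the developing partial bonds staggered and the two three-atom fragments apart. It reasoned that a boat would force the termini into an eclipsed alignment and bring the central atoms closer face to face. The forecaster thought that the ring part could not pucker freely either way, so the chair's usual advantage should shrink. The methyl group on C4 was expected to discriminate only slightly between the two shapes, and the remote methyl group on C13 was expected to count the same in both. The forecaster expected that the chair path would have the lower barrier, and it expected a moderate gap.

I need a convention for the energies: the level is ωB97M-V/def2-TZVP//B3LYP-D3(BJ)/def2-SVP in the gas phase and the energies are given in electronic energy, unless something else is named; a barrier is counted from the reactant at its lowest located minimum. On the ordering of the two barriers: the blind forecast that the chair path would have the lower barrier holds: the barrier in electronic energy above the reactant at its lowest located minimum at ωB97M-V/def2-TZVP//B3LYP-D3(BJ)/def2-SVP in the gas phase on the boat path, 43.1 kcal/mol, is higher than that on the chair path, 39.9 kcal/mol. The blind forecast of 3.0 kcal/mol for the gap by which the chair path would lie below the other, both barriers taken in electronic energy above the reactant at its lowest located minimum at ωB97M-V/def2-TZVP//B3LYP-D3(BJ)/def2-SVP in the gas phase, came out 0.2 kcal/mol too small, which counts as a hit.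

I commit to the verdict next. In the calculation, the chair path is favoured over the boat path, of the paths computed. As for the distance between them, the barrier in electronic energy above the reactant at its lowest located minimum at ωB97M-V/def2-TZVP//B3LYP-D3(BJ)/def2-SVP in the gas phase of the chair path lies 3.2 kcal/mol below that of the boat path.

Does the product side tell the paths apart? I check: the reaction energy in electronic energy between the separate, relaxed molecules of the two sides at ωB97M-V/def2-TZVP//B3LYP-D3(BJ)/def2-SVP in the gas phase on the boat path, 10.1 kcal/mol, and that on the chair path, 9.4 kcal/mol, are about the same.

Then I look inside the two transition states. One note on terms: bond orders are Wiberg bond orders in the IAO basis, at B3LYP-D3(BJ)/def2-SVP. Where along the path do they sit? The transition state is central in both paths. I take the two main bonds in each shape. For the chair, at the chair transition state, C8-C4 is less advanced than O10-C11. For the boat, at the boat transition state, O10-C11 is further along than C8-C4.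

What do the two shapes share? The two paths are about the same in the mean share of their change in bond order that the two forming and breaking bonds have made and the share of its change in bond order that C8-C4 has made, all at the transition state. That leaves the breaking bond to ask about. For it, the share of its change in bond order that O10-C11 has made at the boat transition state, 81%, is larger than that at the chair transition state, 74%. How evenly do the bonds change? Here the synchronicity at the chair transition state, 0.69, is larger than that at the boat transition state, 0.61.

One thing remains, the barriers at the level of the geometries themselves. There the barrier in electronic energy above the reactant at its lowest located minimum at B3LYP-D3(BJ)/def2-SVP in the gas phase on the boat path, 36.0 kcal/mol, is higher than that on the chair path, 33.9 kcal/mol.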